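The question is how high the barrier of the step `CO[C:9]([CH:2]=[CH2:8])=[CH2:1].C[C:3](C(=O)C(F)(F)F)=[CH2:5]>>CO[C:9]1=[CH:2][CH2:8][C@:3](C)(C(=O)C(F)(F)F)[CH2:5][CH2:1]1` is, and how that number depends on the point from which it is counted and on the level of theory.

In `[CH2:8]=[CH:2][C:9](=[CH2:1])OC` the methoxy group sits on C9, which carries the methylene end C1 and is bonded to C2, and C2 in turn carries the methylene end C8. In `[CH2:5]=[C:3](C)C(=O)C(F)(F)F` the reacting carbon C3 bears a methyl group and a trifluoroacetyl group, and its double bond runs to the methylene end C5. As drawn, from left to right, this step is a Diels-Alder reaction. As drawn, C8-C3 and C1-C5 form and a ring of six atoms closes, with the methoxy group on C9 and the methyl and trifluoroacetyl groups on C3. C3-C5, C8-C2 and C9-C1 each drop to a single bond, and C2-C9 rises to a double bond. The calculated transition state is exo, with the carbonyl of the trifluoroacetyl group s-cis to the C3-C5 double bond.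

The forecaster reasoned that the trifluoromethyl ketone would hold the barrier down, and that the quaternary centre forming at C3 would push it up. It expected the exchange of two pi bonds for two sigma bonds to release much energy, and it expected the quaternary centre to trim that gain.

Any figure for the barrier needs a stated convention, and here unless something else is named, an energy here is an electronic energy at ωB97M-V/def2-TZVP on geometries from B3LYP-D3(BJ)/def2-SVP in the gas phase and a barrier is counted from the separated molecules. On that footing the answer to the question is a barrier of 16.2 kcal/mol above the separated molecules, in electronic energy at ωB97M-V/def2-TZVP//B3LYP-D3(BJ)/def2-SVP in the gas phase. Concerning the height of the saddle point, the blind forecast of 18.0 kcal/mol for the barrier in electronic energy above the separated molecules at ωB97M-V/def2-TZVP//B3LYP-D3(BJ)/def2-SVP in the gas phase turned out 1.8 kcal/mol too high, which counts as a hit.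

A second starting point exists. The two partners can settle into a complex, the minimum at the reactant end of the path, and the saddle point can be counted from there as well. From this minimum the calculation arrives at a barrier of 18.1 kcal/mol above the complex of the two partners, in electronic energy at ωB97M-V/def2-TZVP//B3LYP-D3(BJ)/def2-SVP in the gas phase. The gap between the two zeros has a figure of its own. Counted from the complex of the two partners the barrier in electronic energy at B3LYP-D3(BJ)/def2-SVP in the gas phase is 4.3 kcal/mol higher than counted from the separated molecules. The depth of the complex is no sharp number here: in a double-zeta basis close partners borrow each other's basis functions, and that lowers both the complex and the transition state by a few kcal/mol against the separated molecules.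

The second variable is the level of theory, with the geometries left as they are. On the geometries optimised at B3LYP-D3(BJ)/def2-SVP, the saddle point's and those of the minima on both sides, the barrier in electronic energy above the separated molecules in the gas phase comes to 7.5 kcal/mol at B3LYP-D3(BJ)/def2-SVP, 6.5 kcal/mol at B3LYP-D3(BJ)/6-31G(d), 15.1 kcal/mol at M06-2X/def2-TZVP, 5.9 kcal/mol at PBE0-D3(BJ)/def2-SVP and 16.2 kcal/mol at ωB97M-V/def2-TZVP. Each level can then be set against the one that produced the geometries. With B3LYP-D3(BJ)/def2-SVP as the reference, M06-2X/def2-TZVP//B3LYP-D3(BJ)/def2-SVP gives a barrier, counted from the separated molecules, that is 7.6 kcal/mol higher, in electronic energy in the gas phase. In the other direction, with B3LYP-D3(BJ)/def2-SVP as the reference, PBE0-D3(BJ)/def2-SVP//B3LYP-D3(BJ)/def2-SVP gives a barrier, counted from the separated molecules, that is 1.6 kcal/mol lower, in electronic energy in the gas phase.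

Where the step leads is the last part of the answer. The step delivers a -43.7 kcal/mol reaction energy between the separate, relaxed molecules of the two sides, in electronic energy at ωB97M-V/def2-TZVP//B3LYP-D3(BJ)/def2-SVP in the gas phase. The blind forecast of -40.0 kcal/mol for the reaction energy in electronic energy between the separate, relaxed molecules of the two sides at ωB97M-V/def2-TZVP//B3LYP-D3(BJ)/def2-SVP in the gas phase turned out 3.7 kcal/mol too high. The path shows a -32.4 kcal/mol reaction energy between the minima at the two ends of the path, in electronic energy at ωB97M-V/def2-TZVP//B3LYP-D3(BJ)/def2-SVP in the gas phase. The same path has a -29.1 kcal/mol reaction energy between the minima at the two ends of the path, in electronic energy at B3LYP-D3(BJ)/def2-SVP in the gas phase.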